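Which bonds, named by their atom labels, have to be made and broken in `C[C:3]1(C)[CH:8]=[CH:1][CH:7]=[C:6](c2ccccc2)[S:9]1>>C[C:3](C)=[CH:8]/[CH:1]=[CH:7]\[C:6](c1ccccc1)=[S:9]`?

The step drawn here, read from left to right, is a six-electron ring opening of a 2H-thiopyran, in which the bond from sulfur to the saturated ring carbon breaks, to an open-chain thiocarbonyl compound with a cis middle double bond.

The one bond to break is S9-C3; every other change lies in bonds that are there already.

What does the reactant hold at these atoms? Its six-membered ring runs S9, C3, C8, C1, C7, C6 and back to S9. C3 is the saturated ring carbon and bears two methyl groups. C6 bears a phenyl group, and C8, C1 and C7 each bear one hydrogen. The two ring double bonds are C8-C1 and C7-C6.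

What becomes of the bonds along the chain? C8-C1 drops to a single bond, and C7-C6 drops to a single bond. C3-C8 rises to a double bond, C1-C7 rises to a double bond, and S9-C6 rises to a double bond.

What is new in the product? It is an open chain. S9 is now terminal and bonded to C6 alone, and C3 now bears a double bond to C8.

The two barriers are taken from the reactant at its lowest located minimum; one level serves throughout, B3LYP-D3(BJ)/def2-SVP in the gas phase, for geometries and harmonic frequencies too; in this class one molecule passes through the saddle point. Zero-point energy is what a molecule's vibrations keep at absolute zero; a barrier takes in its change from starting point to saddle point. This step's barrier goes from 24.7 kcal/mol in electronic energy to 23.3 kcal/mol with zero-point energy: by -1.4 kcal/mol. Four in five of 53 counted steps of the class show a correction from -1.5 kcal/mol to -1.2 kcal/mol, median -1.4 kcal/mol; this step's correction lies inside that range. To estimate a further step of this class, take 1.4 kcal/mol off its electronic barrier and expect to be within 0.2 kcal/mol, as for at least four in five counted steps. Here: 24.7 kcal/mol less 1.4 kcal/mol leaves 23.3 kcal/mol, against 23.3 kcal/mol computed: 0.0 kcal/mol apart, inside the margin. On the same geometries the more reliable ωB97M-V/def2-TZVP gives this step an electronic barrier of 32.5 kcal/mol.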